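Question: for the step `O=CC[C:8](CC=O)=[O+:3][O-:2].C[OH:5]>>C[O:5][C:8](CC=O)(CC=O)[O:3][OH:2]`, which bonds change, what does the transition state look like, and how high is the barrier?

C8 carries two identical side chains, and a methylene group stands between C8 and each aldehyde group. C8 is drawn with a double bond to O3, which bears a formal positive charge. O3 is joined to O2, which bears a formal negative charge. On the other molecule, O5 carries a methyl group and H5. As drawn, from left to right, this step is a gas-phase addition of the O-H bond of a single water or alcohol molecule across a carbonyl oxide. Partner A is `O=CC[C:8](CC=O)=[O+:3][O-:2]`, which bears O2, O3 and C8, and partner B is `C[OH:5]`, which bears O5 and H5.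

Two bonds form, C8-O5 and O2-H5, and one breaks, O5-H5. C8-O3 drops to a single bond. In the product, C8 carries O5 and O3, and O2 holds the former H5.

Bond orders are Wiberg bond orders in the IAO basis and charges are IAO charges, at B3LYP-D3(BJ)/def2-SVP.

The forecaster reasoned that the two aldehyde groups would pull electron density away from C8 and make it a better electrophile, which should lower the barrier. It reasoned that a carbon with two carbon substituents would give up some stabilisation on pyramidalising, and that this should raise the barrier. The forecaster judged that the two effects would partly offset each other. At the transition state O5 was expected to stay distant from C8. The forecaster argued that the proton should already be well into its transfer. It judged that a long carbon-oxygen contact would amount to a small part of a bond, whereas the forming oxygen-hydrogen contact would already be a substantial partial bond. It concluded that O2-H5 should be further along than C8-O5 at the transition state.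

The optimised saddle point has 2.03 Å for C8-O5 and 1.39 Å for O2-H5 and 1.10 Å for O5-H5 at the transition state. The ends of the path give the scale: C8-O5 at 1.41 Å and O2-H5 at 0.98 Å at the product end of the path, and O5-H5 at 0.99 Å at the reactant end of the path. For C8-O5, the blind forecast of 1.95 Å for C8-O5 at the transition state came out 0.08 Å too short, which counts as a hit. The forecast of 1.35 Å for O2-H5 came out 0.04 Å too short, which counts as a hit.

How far has each bond come? In terms of bond order, the bond order of C8-O5 at the transition state, 0.32, and that of O2-H5, 0.32, are about the same. Measured against the product, C8-O5 has covered 33% of the way to its product bond order at the transition state, and O2-H5 has covered 25% of the way to its product bond order. The blind forecast that O2-H5 would be further along than C8-O5 at the transition state is one that these numbers lean against: they put C8-O5 ahead, though not by enough on every measure for a firm call. For the breaking bond, O5-H5 has covered 24% of the way to its product bond order at the transition state. Along the path O2-H5 and O5-H5 change together. Along the path the bonds change in one stage. Over all three bonds, the three forming and breaking bonds have made 27% of their change in bond order on average at the transition state, and this is an early transition state.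

Which partner gives electrons? The gap from the HOMO of partner A to the LUMO of partner B at B3LYP-D3(BJ)/def2-SVP, 7.9 eV, is larger than the gap from the HOMO of partner B to the LUMO of partner A at B3LYP-D3(BJ)/def2-SVP, 5.0 eV. In the charges, partner B has given up 0.04 e of charge at the transition state, and partner A has taken up 0.04 e of charge at the transition state.

Now the energies. Barriers are counted from the complex of the two partners; unless something else is named they are given in electronic energy, in the gas phase, at ωB97M-V/def2-TZVP//B3LYP-D3(BJ)/def2-SVP. Bending each partner into shape has a price: the electronic distortion energy of partner A at B3LYP-D3(BJ)/def2-SVP in the gas phase, 17.0 kcal/mol, is larger than that of partner B, 8.9 kcal/mol. The distorted partners meet with an electronic interaction energy of -35.0 kcal/mol between the two distorted partners at the transition state at B3LYP-D3(BJ)/def2-SVP in the gas phase.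

How high is the step? The calculation gives a 7.8 kcal/mol barrier in electronic energy above the complex of the two partners at ωB97M-V/def2-TZVP//B3LYP-D3(BJ)/def2-SVP in the gas phase. The blind forecast of 7.0 kcal/mol for the barrier in electronic energy above the complex of the two partners at ωB97M-V/def2-TZVP//B3LYP-D3(BJ)/def2-SVP in the gas phase came out 0.8 kcal/mol too low, which counts as a hit. The step ends with a -32.6 kcal/mol reaction energy in electronic energy between the minima at the two ends of the path at ωB97M-V/def2-TZVP//B3LYP-D3(BJ)/def2-SVP in the gas phase.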